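Step notes, from the drawing: `C[N+:6](=[CH2:8])[N-:9]C(=O)C(F)(F)F.CC(=O)O[CH:4]=[CH2:5]>>CC(=O)O[C@@H:4]1[N:9](C(=O)C(F)(F)F)[N:6](C)[CH2:8][CH2:5]1`. On the dipole side, N9 carries the trifluoroacetyl group and the formal negative charge. Its neighbour N6 carries a methyl group and the formal positive charge, and is double-bonded to the methylene end C8. On the alkene side, C4 carries the acetoxy group through its oxygen, and C5 is a plain methylene end. Reading one side against the other, C8-C5 forms and N9-C4 forms, the two new bonds. C8-N6 drops to a single bond, and C5-C4 drops to a single bond. The product is a five-membered ring holding two adjacent nitrogens. In it, C4 keeps the acetoxy group, N9 keeps the trifluoroacetyl group and N6 keeps its methyl group. The step drawn here, read from left to right, is a 1,3-dipolar cycloaddition of an azomethine imine to an alkene.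

The saddle point of this step is the exo one, with acetoxy as the reference group. It and the minima on both sides were optimised at B3LYP-D3(BJ)/def2-SVP, and M06-2X/6-311+G(d,p) and M06-2X/def2-TZVP are single points on those structures. Open questions for later me: how high is the barrier at the geometry's own level? What do the two single-point levels give for this same saddle point, and how far apart do the numbers lie? What does the reaction energy come to at each level?

Start at the geometry's own level. Here the level is B3LYP-D3(BJ)/def2-SVP in the gas phase, energies are told in electronic energy and a barrier is measured from the separated molecules, save where something else is named. The calculation has a barrier of 1.3 kcal/mol at B3LYP-D3(BJ)/def2-SVP in the gas phase, in electronic energy, above the separated molecules for this step. The two partners also form a complex on the way in, and that minimum serves as a second reference, which gives a barrier of 7.6 kcal/mol at B3LYP-D3(BJ)/def2-SVP in the gas phase, in electronic energy, above the complex of the two partners. Counted from the complex of the two partners the barrier in electronic energy at B3LYP-D3(BJ)/def2-SVP in the gas phase is 6.3 kcal/mol higher than counted from the separated molecules. One caution: in a basis of this size each partner borrows the other's basis functions once the two are close, which lowers the complex and the transition state by a few kcal/mol against the separated molecules (basis-set superposition).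

Next come the two single-point levels on those same structures, taken in the order of their basis sets. The earlier-named of the two assigns the step a barrier of 6.7 kcal/mol at M06-2X/6-311+G(d,p)//B3LYP-D3(BJ)/def2-SVP in the gas phase, in electronic energy, above the separated molecules. The other assigns it a barrier of 9.6 kcal/mol at M06-2X/def2-TZVP//B3LYP-D3(BJ)/def2-SVP in the gas phase, in electronic energy, above the separated molecules.

Now the reaction energies, from the same minima, with the geometry's own level at the head. The optimised structures yield a -47.4 kcal/mol reaction energy at B3LYP-D3(BJ)/def2-SVP in the gas phase, in electronic energy, between the separate, relaxed molecules of the two sides. The first single-point level comes to a -48.9 kcal/mol reaction energy at M06-2X/6-311+G(d,p)//B3LYP-D3(BJ)/def2-SVP in the gas phase, in electronic energy, between the separate, relaxed molecules of the two sides. The second comes to a -46.1 kcal/mol reaction energy at M06-2X/def2-TZVP//B3LYP-D3(BJ)/def2-SVP in the gas phase, in electronic energy, between the separate, relaxed molecules of the two sides.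

Last item for these notes: the barrier at each single-point level set against the geometry's own level, in the same order. Going from B3LYP-D3(BJ)/def2-SVP to M06-2X/6-311+G(d,p)//B3LYP-D3(BJ)/def2-SVP, in electronic energy in the gas phase, raises the barrier, counted from the separated molecules, by 5.4 kcal/mol. For the second single-point level, going from B3LYP-D3(BJ)/def2-SVP to M06-2X/def2-TZVP//B3LYP-D3(BJ)/def2-SVP, in electronic energy in the gas phase, raises the barrier, counted from the separated molecules, by 8.3 kcal/mol.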